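`Cl/[CH:1]=[CH:9]/[CH:4]=[CH2:2].O=C[C:6](Cl)=[CH2:5]`

Let us start with what sits on the reacting atoms. In the chain C1, C9, C4, C2, the atom C1 carries a chlorine and C2 is a bare methylene end. On the partner, C6 bears a chlorine and a formyl group, and C5 is a bare methylene end. Here is the step on the board: `Cl/[CH:1]=[CH:9]/[CH:4]=[CH2:2].O=C[C:6](Cl)=[CH2:5]>>O=C[C@@:6]1(Cl)[CH2:2][CH:4]=[CH:9][C@@H:1](Cl)[CH2:5]1`.

As drawn, from left to right, this step is a Diels-Alder reaction.

We can read the bond changes straight from the drawing. C2-C6 forms and C1-C5 forms, and the product has a ring of six atoms. C4-C9 rises to a double bond, while C2-C4, C9-C1 and C6-C5 each drop to a single bond.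

What height should we give this climb from the structures alone? The forecaster reasoned that the aldehyde group would lower the empty orbital of the dienophile. It thought that the chlorine on C1 would activate the diene only mildly. The forecaster judged the joining of C2 to C6 and C1 to C5 to be the poorer electronic match. The forecaster expected the quaternary centre at C6 and the chlorine on the diene to put the barrier above that of the unsubstituted parent reaction. The forecaster reasoned that turning two pi bonds into two sigma bonds and closing a ring would release energy. It thought that the quaternary chlorinated centre and the two ring chlorines would reduce that release slightly.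

Now we need a convention for the figures. Unless something else is named, an energy here is an electronic energy at ωB97M-V/def2-TZVP on geometries from B3LYP-D3(BJ)/def2-SVP in the gas phase and a barrier is counted from the separated molecules. For this saddle point the calculation gives a 16.7 kcal/mol barrier at ωB97M-V/def2-TZVP//B3LYP-D3(BJ)/def2-SVP in the gas phase, in electronic energy, above the separated molecules. The blind forecast of 18.5 kcal/mol for the barrier in electronic energy above the separated molecules at ωB97M-V/def2-TZVP//B3LYP-D3(BJ)/def2-SVP in the gas phase came out 1.8 kcal/mol too high, which counts as a hit.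

Let us walk away from the bare electronic energy, one kind at a time. Our first stop is an 18.5 kcal/mol barrier at ωB97M-V/def2-TZVP//B3LYP-D3(BJ)/def2-SVP in the gas phase, in electronic energy with zero-point energy, above the separated molecules. The next stop is a 17.7 kcal/mol barrier at ωB97M-V/def2-TZVP//B3LYP-D3(BJ)/def2-SVP in the gas phase, in enthalpy, above the separated molecules.

The free energy of activation is the free energy of the saddle point minus that of the separated molecules, each in its standard state.

On that scale we arrive at a 31.7 kcal/mol barrier at ωB97M-V/def2-TZVP//B3LYP-D3(BJ)/def2-SVP in the gas phase, in free energy (harmonic, 1 atm), above the separated molecules. The low modes come next, with a 32.2 kcal/mol barrier at ωB97M-V/def2-TZVP//B3LYP-D3(BJ)/def2-SVP in the gas phase, in free energy (low modes after Grimme, 1 atm), above the separated molecules. For the standard state we write down a 29.8 kcal/mol barrier at ωB97M-V/def2-TZVP//B3LYP-D3(BJ)/def2-SVP in the gas phase, in free energy (harmonic, 1 M), above the separated molecules. Our final entry on this list is a 30.3 kcal/mol barrier at ωB97M-V/def2-TZVP//B3LYP-D3(BJ)/def2-SVP in the gas phase, in free energy (low modes after Grimme, 1 M), above the separated molecules.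

Now the level of theory. Level after level on the same structures (the saddle point and the minima on both sides, from B3LYP-D3(BJ)/def2-SVP), the barrier in electronic energy above the separated molecules in the gas phase reads 9.5 kcal/mol at B3LYP-D3(BJ)/def2-SVP, 9.6 kcal/mol at B3LYP-D3(BJ)/6-31G(d), 15.9 kcal/mol at M06-2X/def2-TZVP, 15.7 kcal/mol at ωB97X-D/6-311+G(d,p) and 16.7 kcal/mol at ωB97M-V/def2-TZVP. Let us take the others one at a time. With B3LYP-D3(BJ)/def2-SVP as the reference, B3LYP-D3(BJ)/6-31G(d)//B3LYP-D3(BJ)/def2-SVP moves the barrier, counted from the separated molecules, by no more than 0.1 kcal/mol, in electronic energy in the gas phase: the two values count as about the same. With B3LYP-D3(BJ)/def2-SVP as the reference, M06-2X/def2-TZVP//B3LYP-D3(BJ)/def2-SVP gives a barrier, counted from the separated molecules, that is 6.4 kcal/mol higher, in electronic energy in the gas phase. With B3LYP-D3(BJ)/def2-SVP as the reference, ωB97X-D/6-311+G(d,p)//B3LYP-D3(BJ)/def2-SVP gives a barrier, counted from the separated molecules, that is 6.2 kcal/mol higher, in electronic energy in the gas phase.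

Where does the step lead? The path ends with a -36.6 kcal/mol reaction energy at B3LYP-D3(BJ)/def2-SVP in the gas phase, in electronic energy, between the minima at the two ends of the path. The calculation also gives a -40.5 kcal/mol reaction energy at ωB97M-V/def2-TZVP//B3LYP-D3(BJ)/def2-SVP in the gas phase, in electronic energy, between the minima at the two ends of the path. The two sides show a -48.6 kcal/mol reaction energy at ωB97M-V/def2-TZVP//B3LYP-D3(BJ)/def2-SVP in the gas phase, in electronic energy, between the separate, relaxed molecules of the two sides. The blind forecast of -35.0 kcal/mol for the reaction energy in electronic energy between the separate, relaxed molecules of the two sides at ωB97M-V/def2-TZVP//B3LYP-D3(BJ)/def2-SVP in the gas phase came out 13.6 kcal/mol too high.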